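In `C[S@@:5](=O)[O:1][CH2:2][C:3](Oc1ccccc1)=[CH2:8]>>C[S@:5](=O)([CH2:8][C:3](Oc1ccccc1)=[CH2:2])=[O:1]`, which bonds have to be made and broken, and what sits at the reacting atoms?

C8-S5 has to be made and C2-O1 has to be broken. As drawn, from left to right, this step is a [2,3] rearrangement of an allyl sulfinate to an allyl sulfone. In the reactant, S5 carries a methyl group, a doubly bonded oxygen and O1, and the drawing gives S5 a defined configuration. O1 links S5 to C2, a methylene carbon joined to C3. C3 carries a phenoxy group through its oxygen and stands doubly bonded to C8, a methylene end. In the product, S5 carries the methyl group, two doubly bonded oxygens, one of them O1, and C8 as its new carbon partner. C8 is now a methylene carbon between S5 and C3. C8-C3 drops to a single bond, C3-C2 rises to a double bond, and O1-S5 rises to a double bond. C2 is the methylene end of the product, and the phenoxy group stands on C3 there. At the saddle point the reacting atoms form a ring of five atoms.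

A solvent model enters by single points alone, on the geometries optimised in the gas phase; a barrier is counted from the reactant at its lowest located minimum; all barriers rest on electronic energies from B3LYP-D3(BJ)/def2-SVP. This step's barrier stands at 38.1 kcal/mol in the gas phase and at 35.0 kcal/mol in a conductor-like polarizable continuum model of acetonitrile: the change of medium shifts the barrier by -3.1 kcal/mol. Taking the 96 counted steps of the class together, the median shift of the barrier is -3.2 kcal/mol; eight of ten lie between -4.4 kcal/mol and -2.5 kcal/mol; this step is one of the counted; it lies within that span. When a further step of the class is taken up, take 3.2 kcal/mol off the value in the gas phase, and the result estimates that step's barrier in the conductor-like model of acetonitrile, plus or minus 1.2 kcal/mol, the span's greatest distance from the median; what the margin covers is the shift's spread among the counted steps, not a model's error. Taking this step as the case, 38.1 kcal/mol less 3.2 kcal/mol is 34.9 kcal/mol; in the conductor-like model of acetonitrile the calculation finds 35.0 kcal/mol; the gap, 0.1 kcal/mol, lies inside the margin; the barrier in the gas phase, left as it is, lies 3.1 kcal/mol from the value computed in the conductor-like model of acetonitrile.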